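The bonds at stake carry their labels in `[CH:4]#[N+:1][O-:6].FC(F)[C:8](C1CC1)=[O:7]>>FC(F)[C@:8]1(C2CC2)[O:6][N:1]=[CH:4][O:7]1`: C4-O7 and O6-C8 form, and O7-C8 drops to a single bond. C4-N1 is drawn as a triple bond on the left and as a double bond on the right. The carbon C8 carries the difluoromethyl group and the cyclopropyl ring, and both stay on it in the product `FC(F)[C@@:8]1(C2CC2)[O:7][CH:4]=[N:1][O:6]1`, where C8, O6, N1, C4 and O7 make up a five-membered ring. The step drawn here, read from left to right, is a 1,3-dipolar cycloaddition of a nitrile oxide to a carbonyl group.

The saddle point and the minima on both sides were optimised at B3LYP-D3(BJ)/def2-SVP, and at the saddle point the reacting atoms form a ring of five atoms. Every other level named below is a single point on those geometries. Three questions stay open for this one saddle point. How high is the barrier at each level? Where does the product side lie at each level? And how far does each barrier stand from the one at the geometry's own level?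

The level is B3LYP-D3(BJ)/def2-SVP in the gas phase, the energies are given in electronic energy and a barrier is counted from the separated molecules, unless something else is named. For the climb to the saddle point, the calculation gives a 12.6 kcal/mol barrier in electronic energy above the separated molecules at B3LYP-D3(BJ)/def2-SVP in the gas phase. The first single point brings a 10.6 kcal/mol barrier in electronic energy above the separated molecules at B3LYP-D3(BJ)/6-31G(d)//B3LYP-D3(BJ)/def2-SVP in the gas phase. Next comes a 12.8 kcal/mol barrier in electronic energy above the separated molecules at PBE0-D3(BJ)/def2-SVP//B3LYP-D3(BJ)/def2-SVP in the gas phase. The third single point yields a 13.9 kcal/mol barrier in electronic energy above the separated molecules at M06-2X/6-31G(d)//B3LYP-D3(BJ)/def2-SVP in the gas phase. The fourth brings a 16.4 kcal/mol barrier in electronic energy above the separated molecules at M06-2X/6-311+G(d,p)//B3LYP-D3(BJ)/def2-SVP in the gas phase. The series closes with a 15.0 kcal/mol barrier in electronic energy above the separated molecules at ωB97M-V/def2-TZVP//B3LYP-D3(BJ)/def2-SVP in the gas phase.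

Now the product side, taken in the same order of levels. The geometry's own level comes to a -31.3 kcal/mol reaction energy in electronic energy between the separate, relaxed molecules of the two sides at B3LYP-D3(BJ)/def2-SVP in the gas phase. The first single point brings a -35.5 kcal/mol reaction energy in electronic energy between the separate, relaxed molecules of the two sides at B3LYP-D3(BJ)/6-31G(d)//B3LYP-D3(BJ)/def2-SVP in the gas phase. Next comes a -37.1 kcal/mol reaction energy in electronic energy between the separate, relaxed molecules of the two sides at PBE0-D3(BJ)/def2-SVP//B3LYP-D3(BJ)/def2-SVP in the gas phase. The third single point yields a -44.0 kcal/mol reaction energy in electronic energy between the separate, relaxed molecules of the two sides at M06-2X/6-31G(d)//B3LYP-D3(BJ)/def2-SVP in the gas phase. The fourth brings a -37.8 kcal/mol reaction energy in electronic energy between the separate, relaxed molecules of the two sides at M06-2X/6-311+G(d,p)//B3LYP-D3(BJ)/def2-SVP in the gas phase. The series closes with a -37.9 kcal/mol reaction energy in electronic energy between the separate, relaxed molecules of the two sides at ωB97M-V/def2-TZVP//B3LYP-D3(BJ)/def2-SVP in the gas phase.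

That leaves the third question, the distance of each barrier from the one at the geometry's own level. For the first single point, with B3LYP-D3(BJ)/def2-SVP as the reference, B3LYP-D3(BJ)/6-31G(d)//B3LYP-D3(BJ)/def2-SVP gives a barrier, counted from the separated molecules, that is 2.0 kcal/mol lower, in electronic energy in the gas phase. For the second, with B3LYP-D3(BJ)/def2-SVP as the reference, PBE0-D3(BJ)/def2-SVP//B3LYP-D3(BJ)/def2-SVP moves the barrier, counted from the separated molecules, by no more than 0.2 kcal/mol, in electronic energy in the gas phase: the two values count as about the same. For the third, with B3LYP-D3(BJ)/def2-SVP as the reference, M06-2X/6-31G(d)//B3LYP-D3(BJ)/def2-SVP gives a barrier, counted from the separated molecules, that is 1.3 kcal/mol higher, in electronic energy in the gas phase. For the fourth, with B3LYP-D3(BJ)/def2-SVP as the reference, M06-2X/6-311+G(d,p)//B3LYP-D3(BJ)/def2-SVP gives a barrier, counted from the separated molecules, that is 3.8 kcal/mol higher, in electronic energy in the gas phase. For the fifth, with B3LYP-D3(BJ)/def2-SVP as the reference, ωB97M-V/def2-TZVP//B3LYP-D3(BJ)/def2-SVP gives a barrier, counted from the separated molecules, that is 2.4 kcal/mol higher, in electronic energy in the gas phase.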